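Let us start with what stands on the board, `CO[C:6]([O:7][C@@H:3](C(C)(C)C)[CH:8]=[CH2:4])=[CH2:1]>>CO[C:6](=[O:7])[CH2:1][CH2:4]/[CH:8]=[CH:3]/C(C)(C)C`. C6 carries a methoxy group, the methylene end C1 and the oxygen O7. O7 is tied to C3, which bears a tert-butyl group and the vinyl unit made of C8 and C4. Reading across the arrow, C1-C4 forms and O7-C3 breaks. C6-O7 rises to a double bond and C3-C8 rises to a double bond, while C1-C6 drops to a single bond and C8-C4 drops to a single bond. The reacting atoms form a ring of six atoms at the transition state, and its shape is a boat.

What would one say with no computer at hand? The forecaster reasoned that the methoxy group on C6 pushes electron density toward C1, and it reasoned that this would make the climb somewhat easier than for a plain vinyl ether. The forecaster thought that the boat sets the two unsaturated fragments eclipsed over one another, and it expected a cost from that. It also expected the tert-butyl group next to the breaking bond to add to the cost. For the reaction energy the forecaster argued that an ester carbonyl and a new carbon-carbon single bond would outweigh what is given up, and it expected the trans alkene to help further.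

Now we need a convention: barriers are counted from the reactant at its lowest located minimum; unless something else is named they are given in electronic energy, in the gas phase, at ωB97M-V/def2-TZVP//B3LYP-D3(BJ)/def2-SVP. For this saddle point the calculation finds a barrier of 27.7 kcal/mol in electronic energy above the reactant at its lowest located minimum at ωB97M-V/def2-TZVP//B3LYP-D3(BJ)/def2-SVP in the gas phase. On the height of the climb, the blind forecast of 32.0 kcal/mol for the barrier in electronic energy above the reactant at its lowest located minimum at ωB97M-V/def2-TZVP//B3LYP-D3(BJ)/def2-SVP in the gas phase came out 4.3 kcal/mol too high. The blind forecast of -26.0 kcal/mol for the reaction energy in electronic energy between the separate, relaxed molecules of the two sides at ωB97M-V/def2-TZVP//B3LYP-D3(BJ)/def2-SVP in the gas phase came out 9.4 kcal/mol too high.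

That was the bare electronic number, and we now walk through the other kinds of energy. Zero-point energy is the vibrational energy that a molecule keeps even in its lowest vibrational state. Adding it, going from electronic energy to electronic energy with zero-point energy at B3LYP-D3(BJ)/def2-SVP in the gas phase lowers the barrier, counted from the reactant at its lowest located minimum, by 1.3 kcal/mol. One kind further, going from electronic energy to enthalpy at B3LYP-D3(BJ)/def2-SVP in the gas phase lowers the barrier, counted from the reactant at its lowest located minimum, by 1.6 kcal/mol. With the harmonic free energy we have a barrier of 27.4 kcal/mol in free energy (harmonic, 1 atm) above the reactant at its lowest located minimum at ωB97M-V/def2-TZVP//B3LYP-D3(BJ)/def2-SVP in the gas phase. Treating the low modes after Grimme, going from electronic energy to free energy (low modes after Grimme, 1 atm) at B3LYP-D3(BJ)/def2-SVP in the gas phase moves the barrier, counted from the reactant at its lowest located minimum, by 0.9 kcal/mol, which counts as about the same. At the other standard state we write down a barrier of 26.8 kcal/mol in free energy (low modes after Grimme, 1 M) above the reactant at its lowest located minimum at ωB97M-V/def2-TZVP//B3LYP-D3(BJ)/def2-SVP in the gas phase.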